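`[CH:7]#[N+:1][CH2-:4].O=C(C1CC1)[CH:2]=[CH2:5]`

Change the group on the carbonyl of a vinyl ketone, keep the nitrile ylide partner the same: how far does the barrier to ring closure move?

As somebody who plans rings by drawing arrows, I start with what the five reactions share. All of them use the same ylide, `C#[N+][CH2-]`, labelled as `[CH:7]#[N+:1][CH2-:4]`. C7 is the terminal carbon with its one hydrogen, N1 is the positively charged nitrogen, and C4 is the methylene carbon with the formal negative charge. The ketone partner offers its terminal double bond, with C5 at the methylene end and C2 next to the carbonyl, as in the cyclopropyl case, `O=C(C1CC1)[CH:2]=[CH2:5]`. The whole step for that case is `[CH:7]#[N+:1][CH2-:4].O=C(C1CC1)[CH:2]=[CH2:5]>>O=C(C1CC1)[C@@H:2]1[CH:7]=[N:1][CH2:4][CH2:5]1`.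

Two bonds form: C7-C2 and C4-C5. C2-C5 drops to a single bond. C7 and N1, joined by a triple bond in the ylide, are joined by a double bond in the product. The product carries a five-membered ring made of four carbons and one nitrogen. The carbonyl group stays outside that ring, bonded to C2. The labels C2, C4, C5, C7 and N1 mean the same atoms in every member, and the new ring is built from the same five atoms each time.

Now what differs. The group that changes stands on the carbonyl carbon, and that carbon lies between the group and C2. The group therefore sits on neither new bond; it is one atom removed from the reacting carbon C2.

The five members fall into three sets as drawn. Two carry a ring on the carbonyl. The cyclopropyl member, `C=CC(=O)C1CC1`, has a three-membered ring of carbons, attached through a carbon with one hydrogen. The 2-furyl member, `C=CC(=O)c1ccco1`, has a five-membered ring containing an oxygen, attached through the ring carbon next to that oxygen, and this carbon has a double bond of its own. Two carry a branched open chain. The tert-butyl member, `C=CC(=O)C(C)(C)C`, has a carbon with three methyl groups and no hydrogen on the carbonyl, and the isopropyl member, `C=CC(=O)C(C)C`, has a carbon with two methyl groups and one hydrogen. The vinyl member, `C=CC(=O)C=C`, stands as a set of its own: a second vinyl group, a twin of the one that reacts, which remains in the product as drawn.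

The drawings tell me where the change sits and nothing about what it does. Three things are open. How high is the barrier for each member? How wide is the gap between them? Which other quantity changes from member to member along with it? What I want is a plain comparison of the five ketones, one quantity at a time.

Barriers are counted from the separated molecules; unless something else is named they are given in electronic energy, in the gas phase, at ωB97M-V/def2-TZVP//B3LYP-D3(BJ)/def2-SVP.

I begin with the two members that carry a ring. In the calculation, the barrier in electronic energy above the separated molecules at ωB97M-V/def2-TZVP//B3LYP-D3(BJ)/def2-SVP in the gas phase for the cyclopropyl member, 0.3 kcal/mol, and that for the 2-furyl member, 0.1 kcal/mol, are about the same. For the branched chains, the calculation then has a 0.9 kcal/mol barrier in electronic energy above the separated molecules at ωB97M-V/def2-TZVP//B3LYP-D3(BJ)/def2-SVP in the gas phase for the tert-butyl member. The two members still open can stand side by side: the barrier in electronic energy above the separated molecules at ωB97M-V/def2-TZVP//B3LYP-D3(BJ)/def2-SVP in the gas phase for the isopropyl member, 0.3 kcal/mol, and that for the vinyl member, -0.2 kcal/mol, are about the same. Those values span a range of 1.1 kcal/mol between the lowest and the highest value of the barrier in electronic energy above the separated molecules at ωB97M-V/def2-TZVP//B3LYP-D3(BJ)/def2-SVP in the gas phase in the series.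

Now the reaction energy, as the next quantity to set beside the barriers. Each member makes the same new ring from the same kind of partners. In rising order of the reaction energy in electronic energy between the separate, relaxed molecules of the two sides at ωB97M-V/def2-TZVP//B3LYP-D3(BJ)/def2-SVP in the gas phase: the 2-furyl member, -76.1 kcal/mol, and the cyclopropyl member, -76.0 kcal/mol, and the isopropyl member, -75.6 kcal/mol, and the vinyl member, -75.6 kcal/mol, and the tert-butyl member, -75.5 kcal/mol, about the same.

The next questions concern the top of the climb itself. By bond order is meant the Wiberg bond order in the IAO basis, by charge the IAO charge, at B3LYP-D3(BJ)/def2-SVP.

How far have the two new bonds come on the way up? On average the two forming bonds stand at 21% of their change in bond order at the transition state of the cyclopropyl member, and on average the two forming bonds stand at 21% of their change in bond order at the transition state of the 2-furyl member. On average the two forming bonds stand at 22% of their change in bond order at the transition state of the tert-butyl member, and on average the two forming bonds stand at 22% of their change in bond order at the transition state of the isopropyl member. On average the two forming bonds stand at 21% of their change in bond order at the transition state of the vinyl member. Put in one line for the series, the transition state is early in all five members.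

How evenly do the two bonds change? The synchronicity is the measure to look at here. The calculation returns a synchronicity of 0.77 at the transition state of the cyclopropyl member, a synchronicity of 0.76 at the transition state of the 2-furyl member and a synchronicity of 0.75 at the transition state of the tert-butyl member. Beside these stand a synchronicity of 0.77 at the transition state of the isopropyl member and a synchronicity of 0.74 at the transition state of the vinyl member.

Next, one length. C4 and C5 are the two methylene carbons that end up neighbours in the product ring. The optimised structures show a C4-C5 distance of 2.38 Å at the transition state of the cyclopropyl member, a C4-C5 distance of 2.38 Å at the transition state of the 2-furyl member and a C4-C5 distance of 2.35 Å at the transition state of the tert-butyl member. With them go a C4-C5 distance of 2.36 Å at the transition state of the isopropyl member and a C4-C5 distance of 2.36 Å at the transition state of the vinyl member.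

One quantity remains, a charge. C7 begins as the terminal carbon of the ylide and ends as the ring carbon double-bonded to N1, and it is the ylide atom that meets C2. Here the calculation places -0.10 e on C7 at the transition state of the cyclopropyl member, -0.10 e on C7 at the transition state of the 2-furyl member and -0.11 e on C7 at the transition state of the tert-butyl member. Beside them stand -0.11 e on C7 at the transition state of the isopropyl member and -0.10 e on C7 at the transition state of the vinyl member.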